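`O[CH:7]1[NH:5][O:3][CH2:1][CH:2]1O`

I start with the ring in which the bonds change. At the saddle point the reacting atoms form a ring of five: C1, C2, C7, N5 and O3. I trace it in the reactant `O[CH:7]1[NH:5][O:3][CH2:1][CH:2]1O`. O3 sits between C1 and N5. C7 sits between N5 and C2. C2 and C7 each carry a hydroxyl group. C1 is a methylene group.

Now the products. One is `[H]/[O+]=[CH:7]\[NH:5][O-:3]`, which keeps C7, N5 and O3. The other is `O[CH:2]=[CH2:1]`, which keeps C1 and C2. So the molecule splits into a three-atom piece and a two-atom piece. Two bonds break. C1-O3 breaks. C7-C2 breaks. What is left behind adjusts. C2-C1 rises to a double bond in the enol, and the bond from C7 to its hydroxyl oxygen rises to a double bond in the other product. O3 ends with a formal negative charge, and the oxygen on C7 ends with a formal positive charge.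

I commit to that reading: the whole step is `O[CH:7]1[NH:5][O:3][CH2:1][CH:2]1O>>[H]/[O+]=[CH:7]\[NH:5][O-:3].O[CH:2]=[CH2:1]`. The saddle point and the minima on both sides were optimised at B3LYP-D3(BJ)/def2-SVP. Every other level is a single point on those geometries.

Now I need energies, and a convention comes ahead of them. Throughout, barriers are counted from the minimum at the reactant end of the path; unless something else is named they are given in electronic energy, in the gas phase, at B3LYP-D3(BJ)/def2-SVP.

What is open? How high is the barrier at the geometry's own level? What do the other levels make of it? How much does the number move when the level changes?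

I take the geometry's own level as the start. For the splitting of the ring the calculation finds a 40.4 kcal/mol barrier in electronic energy above the minimum at the reactant end of the path at B3LYP-D3(BJ)/def2-SVP in the gas phase. Next I leave the dispersion term out and obtain a 41.6 kcal/mol barrier in electronic energy above the minimum at the reactant end of the path at B3LYP/def2-SVP//B3LYP-D3(BJ)/def2-SVP in the gas phase. Then I go on to the next level, where the climb comes out as a 51.1 kcal/mol barrier in electronic energy above the minimum at the reactant end of the path at M06-2X/def2-TZVP//B3LYP-D3(BJ)/def2-SVP in the gas phase. The remaining level yields a 51.0 kcal/mol barrier in electronic energy above the minimum at the reactant end of the path at ωB97M-V/def2-TZVP//B3LYP-D3(BJ)/def2-SVP in the gas phase.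

The reaction energies get their own look. At the geometry's own level the two ends of the path are separated by a reaction energy in electronic energy between the minima at the two ends of the path at B3LYP-D3(BJ)/def2-SVP in the gas phase that comes to 14.4 kcal/mol. The same level stripped of its dispersion term has a reaction energy in electronic energy between the minima at the two ends of the path at B3LYP/def2-SVP//B3LYP-D3(BJ)/def2-SVP in the gas phase that comes to 13.0 kcal/mol. Moving on, I find a reaction energy in electronic energy between the minima at the two ends of the path at M06-2X/def2-TZVP//B3LYP-D3(BJ)/def2-SVP in the gas phase that comes to 22.2 kcal/mol. To close this set, there is a reaction energy in electronic energy between the minima at the two ends of the path at ωB97M-V/def2-TZVP//B3LYP-D3(BJ)/def2-SVP in the gas phase that comes to 22.4 kcal/mol.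

Now the shifts of the barrier against the geometry's own level, in the same order. At B3LYP-D3(BJ)/def2-SVP, in electronic energy, the D3(BJ) dispersion term lowers the barrier, counted from the minimum at the reactant end of the path, by 1.2 kcal/mol. In electronic energy in the gas phase, the change from B3LYP-D3(BJ)/def2-SVP to M06-2X/def2-TZVP//B3LYP-D3(BJ)/def2-SVP raises the barrier, counted from the minimum at the reactant end of the path, by 10.7 kcal/mol. In electronic energy in the gas phase, the change from B3LYP-D3(BJ)/def2-SVP to ωB97M-V/def2-TZVP//B3LYP-D3(BJ)/def2-SVP raises the barrier, counted from the minimum at the reactant end of the path, by 10.6 kcal/mol.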